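The forecaster saw the structures and the bonds that change, and it saw no number of the calculation. The step as drawn is `FC(F)(F)/[CH:8]=[CH:6]/[CH:7]=[CH2:1].Fc1cc(F)cc(C[CH:5]=[O:2])c1>>Fc1cc(F)cc(C[C@@H:5]2[C@@H:8](C(F)(F)F)[CH:6]=[CH:7][CH2:1][O:2]2)c1`. As drawn, from left to right, this step is a hetero-Diels-Alder reaction of a diene with a heterodienophile. Partner A is `[CH2:1]=[CH:7]/[CH:6]=[CH:8]/C(F)(F)F`, which bears C1, C6, C7 and C8, and partner B is `[O:2]=[CH:5]Cc1cc(F)cc(F)c1`, which bears O2 and C5. C8, C6, C7 and C1 make up the four-carbon chain, and C5 and O2 make up the carbonyl group. C8 carries the trifluoromethyl group, and C5 carries the side chain with the aryl ring. C8-C5 forms and C1-O2 forms. C8-C6, C7-C1 and C5-O2 each drop to a single bond, and C6-C7 rises to a double bond. The product holds a ring of six atoms, with the trifluoromethyl group and the side chain on neighbouring ring carbons.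

The forecaster reasoned that the trifluoromethyl group would drain the diene. The aliphatic aldehyde carbonyl should be a weak partner without a Lewis acid to activate it. The forecaster thought that neither side would offer a strongly donating group to lower the orbital gap. Bringing two molecules together should also exact an entropic cost. The forecaster concluded that these points would raise the barrier. For the geometry, the forecaster expected C8-C5 to be shorter than C1-O2, since the carbonyl carbon should be the electrophilic centre and the oxygen end should trail. The forecaster reasoned that the trifluoromethyl group would resist approach at C8 and make that carbon less nucleophilic. That should lengthen C8-C5, but C8-C5 should stay shorter than C1-O2. The forecaster judged that bond formation should be intermediate at the saddle point, neither clearly reactant-like nor product-like. It concluded that the transition state would be central.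

Now the calculation takes over. What follows is free energy (harmonic, 1 M) at PBE0-D3(BJ)/def2-TZVP on geometries from B3LYP-D3(BJ)/def2-SVP in the gas phase, with each barrier counted from the separated molecules, wherever nothing else is named. Both partners have to change shape to reach the saddle point, and the electronic distortion energy of partner B at B3LYP-D3(BJ)/def2-SVP in the gas phase, 12.7 kcal/mol, is smaller than that of partner A, 28.1 kcal/mol. With the contact energy included, the 28.1 kcal/mol of electronic energy to distort partner A, the 12.7 kcal/mol of electronic energy to distort partner B and the electronic interaction energy of -24.3 kcal/mol between them add up to the barrier of 16.5 kcal/mol in electronic energy above the separated molecules at B3LYP-D3(BJ)/def2-SVP in the gas phase. For the full climb the calculation gives a barrier of 35.1 kcal/mol at PBE0-D3(BJ)/def2-TZVP//B3LYP-D3(BJ)/def2-SVP in the gas phase, in free energy (harmonic, 1 M), above the separated molecules. The blind forecast of 34.0 kcal/mol for the barrier in free energy (harmonic, 1 M) above the separated molecules at PBE0-D3(BJ)/def2-TZVP//B3LYP-D3(BJ)/def2-SVP in the gas phase turned out 1.1 kcal/mol too low, which counts as a hit. Across the whole step comes a reaction energy of -12.4 kcal/mol at PBE0-D3(BJ)/def2-TZVP//B3LYP-D3(BJ)/def2-SVP in the gas phase, in free energy (harmonic, 1 M), between the separate, relaxed molecules of the two sides. The frontier orbitals of the two molecules are the next question. The gap from the HOMO of partner A to the LUMO of partner B at B3LYP-D3(BJ)/def2-SVP, 6.1 eV, is larger than the gap from the HOMO of partner B to the LUMO of partner A at B3LYP-D3(BJ)/def2-SVP, 5.2 eV.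

The six reacting atoms form a ring at the exo transition state. The optimised structure has C8-C5 at 2.14 Å at the transition state. The forecast of 2.05 Å for C8-C5 turned out 0.09 Å too short, which counts as a hit. The carbon-oxygen bond stands with C1-O2 at 1.98 Å. The forecast of 2.25 Å for C1-O2 turned out 0.27 Å too long. The guess that C8-C5 would be shorter than C1-O2 did not hold. The path ends with C8-C5 at 1.55 Å at the product end of the path and C1-O2 at 1.41 Å.

How has the electron distribution responded at the saddle point? The bond orders are of Wiberg's kind, in the IAO basis and the charges are IAO charges, at B3LYP-D3(BJ)/def2-SVP. Between the molecules, partner A has given up 0.15 e of charge at the transition state, and partner B has taken up 0.15 e of charge at the transition state. The terminal carbon of the diene goes from a charge of -0.26 e on C1 at the reactant end of the path to a charge of -0.10 e on C1 at the transition state. Along the old chain the saddle point has C6-C7 with a bond order of 1.44, C8-C6 with a bond order of 1.39 and C7-C1 with a bond order of 1.43. The carbonyl group stands with C5-O2 with a bond order of 1.46. How far have the new bonds come? The bond order of C8-C5 at the transition state, 0.42, and that of C1-O2, 0.38, are about the same. C8-C5 has made 43% of its change in bond order at the transition state, and C1-O2 has made 39% of its change in bond order. The path has a single stage, and along the path C8-C5 and C1-O2 change together. On average the two forming bonds stand at 41% of their change in bond order at the transition state. The blind forecast that the transition state would be central holds: this is a central transition state.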